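Notes to self, starting with what hangs on the reacting atoms in `Fc1c(F)c(F)c([C:4]2=[CH:1][C@@H:8]3O[C@H:7]2[CH:6]=[CH:9]3)c(F)c1F>>Fc1c(F)c(F)c(-[c:4]2[cH:1][cH:8]o[cH:7]2)c(F)c1F.[CH:9]#[CH:6]`: C4 carries a pentafluorophenyl group, and C1, C6, C7, C8 and C9 each carry one hydrogen. As drawn, from left to right, this step is a retro-Diels-Alder loss of an alkyne from a 7-oxanorbornadiene to a furan. The reactant is a bicycle built on a six-membered carbon ring, with one oxygen bridging C7 and C8. Two carbon links also run between those bridgeheads: in one, C4 is bonded to C7 and C1 is bonded to C8; in the other, C6 is bonded to C7 and C9 is bonded to C8. Each link is a double bond as drawn, C1-C4 in the substituted link and C6-C9 in the bare one. C4, the aryl-bearing carbon, is bonded directly to C7 and reaches C8 through C1, so the two bridgeheads are different. Two of the five fluorines stand on the ring carbons next to the one bonded to C4. Two bonds break: C8-C9 and C7-C6, the ones holding the bare link to the bridgeheads. That link leaves as ethyne, and C6-C9 ends up as its triple bond, with one hydrogen on C6 and one on C9. Left behind is a five-membered ring, a furan made of the oxygen, C7, C4, C1 and C8. In its drawn double-bond pattern, C8-C1 rises to a double bond, C4-C7 rises to a double bond and C1-C4 drops to a single bond. The oxygen stays bonded to C7 and C8. C4 keeps the aryl group, one atom removed from the oxygen, and C1, C7 and C8 each keep their hydrogen. Barriers from the reactant at its lowest located minimum, in electronic energy, in the gas phase, on geometries optimised at B3LYP-D3(BJ)/def2-SVP. The barrier of this step: 36.6 kcal/mol at B3LYP-D3(BJ)/def2-SVP; 35.2 kcal/mol at B3LYP-D3(BJ)/def2-TZVP; the move, -1.4 kcal/mol. For that change the class's median is -1.6 kcal/mol over 153 steps computed alike; eight of ten lie between -2.4 kcal/mol and -1.2 kcal/mol; this step lies inside that span. For a next step of this class computed alike: add the class's median to the barrier at B3LYP-D3(BJ)/def2-SVP and allow for 0.8 kcal/mol: so near the sum came to the barrier at B3LYP-D3(BJ)/def2-TZVP in eight of ten or more of these steps. Tried on this step: 35.0 kcal/mol expected, 35.2 kcal/mol found at B3LYP-D3(BJ)/def2-TZVP: off by 0.2 kcal/mol, inside the allowance.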